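What could the forecaster see, and what not? It saw the drawn reactant `C[CH2:7][C@H:5](C)[C@@H:3](C)[O:4]N`, the two products `C/[CH:5]=[CH:3]/C` and `C[CH2:7][O:4]N`, and the list of bonds that change. It saw no number of the calculation.

What do the structures say by themselves? In the reactant, O4 is bonded to C3, C3 to C5, and C5 to the ethyl carbon C7. In the products, C7 is bonded to O4. Between the two pictures C7-O4 forms, C5-C7 breaks and C3-O4 breaks, and C3-C5 rises to a double bond. The four reacting atoms C3, C5, C7 and O4 make up a ring of four at the saddle point.

How high did the forecaster expect the barrier to be? The forecaster reasoned that an alkyl group shifting within so small a ring should be costly. It reasoned that the carbon lobe of the migrating methylene could not overlap with both partners at once. In the forecaster's view the methyl groups and the amino group on oxygen would not make up for that poor alignment. A very high barrier was therefore expected.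

Where did the forecaster expect the transition state to lie? The forecaster thought the reaction would be close to thermoneutral, since it pictured one carbon-oxygen bond traded for another and a carbon-carbon sigma bond traded for the pi part of the alkene. The forecaster concluded that the transition state should be central.

What lengths were expected for the changing bonds? The forecaster pictured a tight, nearly symmetric arrangement of the four centres. It reasoned that the breaking bond to the ethyl carbon should be stretched, and that the forming bond to oxygen should be somewhat shorter than that.

What does the saddle point look like in the calculation? Its geometry shows lengths of 2.16 Å for C7-O4 and 2.44 Å for C5-C7 and 1.97 Å for C3-O4 at the transition state. For what comes next, the charges are IAO charges and the bond orders are of Wiberg's kind, in the IAO basis, at B3LYP-D3(BJ)/def2-SVP on the data set's geometries. On how far each bond has changed: C7-O4 stands at 40% of its change in bond order at the transition state, and C5-C7 stands at 61% of its change in bond order. For the third bond, C3-O4 stands at 60% of its change in bond order. The calculation also gives a C3-C5 bond order of 1.46 and a synchronicity of 0.87 at the transition state.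

What are the energies? A word on conventions comes before them: the level is B3LYP-D3/TZVP in the gas phase and the energies are given in electronic energy, unless something else is named; a barrier is counted from the reactant as the data set optimised it on its own. The RGD1 data set gives the energies, at B3LYP-D3/TZVP; ours, on the set's geometries, are the bond orders and charges, at B3LYP-D3(BJ)/def2-SVP; the set assigned the saddle point to this reaction with a trained classifier, and it reports no path followed from it at a DFT level. The calculation gives a barrier of 86.4 kcal/mol in electronic energy at B3LYP-D3/TZVP in the gas phase (above the reactant as the data set optimised it on its own). For the two sides it gives a reaction energy in electronic energy at B3LYP-D3/TZVP in the gas phase (between the molecules of the two sides, each as the data set optimised it on its own) that comes to 19.6 kcal/mol. At this level the calculation thus puts the separate products further uphill than the forecaster's guess of a reaction close to thermoneutral. For the way back it gives a 66.8 kcal/mol reverse barrier in electronic energy at B3LYP-D3/TZVP in the gas phase (above the separate products, each as the data set optimised it on its own).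

What became of the forecast, item by item? On the barrier: the blind forecast of 65.0 kcal/mol for the barrier in electronic energy at B3LYP-D3/TZVP in the gas phase (above the reactant as the data set optimised it on its own) came out 21.4 kcal/mol too low. On the position of the transition state: the blind forecast that the transition state would be central holds: the transition state is central. On the forming bond: the blind forecast of 2.05 Å for C7-O4 at the transition state came out 0.11 Å too short, which counts as a hit. On the breaking carbon-carbon bond: the forecast of 2.15 Å for C5-C7 came out 0.29 Å too short.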